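`F[C:7](=[CH2:9])[CH:2]=[O:8].CCO[CH:1]=[CH2:6]`

On seeing the two structures, the forecaster pictured a cycloaddition in which the fluorinated enal would supply four atoms and the vinyl ether would supply two. The forecaster mistakenly reasoned that the ethoxy group would make C1 the nucleophilic end of the vinyl ether, when that end is in fact the far carbon, C6. It reasoned that the aldehyde group and the fluorine on C7 would pull density out of the enal, so that C9 should be its electrophilic end. From that pairing the forecaster expected the carbon-carbon contact to be tight at the saddle point. The carbonyl oxygen was thought to be a weak nucleophile, and the carbon-oxygen contact was expected to remain much the longer of the two. The forecaster argued that the fluorine would bring the acceptor orbital of the enal down, and that the barrier should therefore be moderate. Since the frameworks were expected to be only mildly pyramidalized, the forecaster concluded that the transition state would lie early on the path.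

The drawn structures fix the bookkeeping. The labelled reaction is `F[C:7](=[CH2:9])[CH:2]=[O:8].CCO[CH:1]=[CH2:6]>>CCO[C@@H:1]1[CH2:9][C:7](F)=[CH:2][O:8][CH2:6]1`, and partner A is `[CH2:9]=[C:7](F)[CH:2]=[O:8]`, which bears C2, C7, O8 and C9, and partner B is `[CH2:6]=[CH:1]OCC`, which bears C1 and C6. The bond C9-C1 forms and the bond O8-C6 forms, so a six-membered ring closes in the product `CCO[C@H:1]1[CH2:6][O:8][CH:2]=[C:7](F)[CH2:9]1`. Within the enal, C9-C7 drops to a single bond, C2-O8 drops to a single bond, and C7-C2 rises to a double bond. In the vinyl ether, C1-C6 drops to a single bond. The reacting atoms form a ring of six atoms at the transition state, in the endo arrangement.

The frontier orbitals come next, and here the gap from the HOMO of partner A to the LUMO of partner B at B3LYP-D3(BJ)/def2-SVP, 8.6 eV, is larger than the gap from the HOMO of partner B to the LUMO of partner A at B3LYP-D3(BJ)/def2-SVP, 4.0 eV. The geometry of the saddle point is then the question. For the carbon-carbon contact the optimised structure has a C9-C1 distance of 1.99 Å at the transition state. The forecast of 2.05 Å for C9-C1 came out 0.06 Å too long, which counts as a hit. The carbon-oxygen contact shows an O8-C6 distance of 2.10 Å. On this second length, the forecast of 2.55 Å for O8-C6 came out 0.45 Å too long. The saddle point carries a single imaginary frequency of 609i cm-1, and of the stretching of the two forming bonds in the imaginary mode, C9-C1 makes up 72%.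

How far the bonding has changed at this geometry needs a definition: the bond orders are of Wiberg's kind, in the IAO basis and the charges are IAO charges, at B3LYP-D3(BJ)/def2-SVP. By that count C9-C1 has made 51% of its change in bond order at the transition state, while O8-C6 has made 37% of its change in bond order. The flow of charge between the molecules is also available: partner B has given up 0.21 e of charge at the transition state. For the pair of new bonds, on average the two forming bonds stand at 44% of their change in bond order at the transition state. As for the place of the saddle point on the path, the blind forecast that the transition state would be early does not hold: the saddle point is central. In addition, along the path the bonds change in one stage.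

The energies remain. As a convention, energies are given in electronic energy at ωB97M-V/def2-TZVP//B3LYP-D3(BJ)/def2-SVP in the gas phase, unless something else is named, and a barrier is counted from the separated molecules. The ring closure comes with a reaction energy of -25.4 kcal/mol in electronic energy between the separate, relaxed molecules of the two sides at ωB97M-V/def2-TZVP//B3LYP-D3(BJ)/def2-SVP in the gas phase. The medium was varied as well: going from the gas phase to the SMD (solvation model based on density) continuum model of acetonitrile at B3LYP-D3(BJ)/def2-SVP, in electronic energy, moves the barrier, counted from the separated molecules, by 0.5 kcal/mol, which counts as about the same. The height of the saddle point depends on the functional and basis set chosen, for the barrier in electronic energy above the separated molecules in the gas phase, always with the saddle point and the minima on both sides as optimised at B3LYP-D3(BJ)/def2-SVP, comes to 24.8 kcal/mol at B3LYP-D3(BJ)/def2-SVP, 28.9 kcal/mol at B3LYP-D3(BJ)/def2-TZVP, 23.1 kcal/mol at PBE0-D3(BJ)/def2-SVP, 31.5 kcal/mol at ωB97X-D/6-311+G(d,p) and 32.6 kcal/mol at ωB97M-V/def2-TZVP. Concerning that last height, the blind forecast of 15.0 kcal/mol for the barrier in electronic energy above the separated molecules at ωB97M-V/def2-TZVP//B3LYP-D3(BJ)/def2-SVP in the gas phase came out 17.6 kcal/mol too low.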